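`O=[S@:6]1[O:9][CH2:1][CH:7]=[CH:4][C@H:5]1c1ccc(F)cc1`

You have two bonds to break here, C5-S6 and C1-O9, in this reaction: `O=[S@:6]1[O:9][CH2:1][CH:7]=[CH:4][C@H:5]1c1ccc(F)cc1>>O=[S:6]=[O:9].Fc1ccc(/[CH:5]=[CH:4]/[CH:7]=[CH2:1])cc1`. As drawn, from left to right, this step is a retro-hetero-Diels-Alder loss of sulfur dioxide from a sultine to a diene. What is the reactant? It is a six-membered ring, and going round it you meet S6, O9, C1, C7, C4 and C5. What sits on these atoms? S6 is a stereocentre: besides its single bonds to O9 and C5, it carries a further oxygen by a double bond, outside the ring. C5 is a stereocentre too, and it bears one hydrogen and a para-fluorophenyl group. C1 is a methylene carbon between O9 and C7. C7 and C4 bear one hydrogen each and share the one carbon-carbon double bond of the ring. What stands on the right of the arrow? The ring is open, and two molecules have taken the place of one. The first is sulfur dioxide: O9-S6 rises to a double bond, and S6 now bears two doubly bonded oxygens. The other is a diene: C5-C4 and C7-C1 each rise to a double bond, and C4-C7 drops to a single bond. The aryl group on C5 stands at one end of this diene, drawn trans across C5-C4, and C1 is a methylene end at the other.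

Both barriers count from the reactant at its lowest located minimum, at B3LYP-D3(BJ)/def2-SVP, with geometries and harmonic frequencies of that level, as an ideal gas at 298.15 K and 1 atm; in this class one molecule passes through the saddle point. From electronic to Gibbs free energy a barrier adds three changes: zero-point energy, thermal enthalpy, and entropy times minus the temperature. A correction of -2.2 kcal/mol leads from this step's barrier of 18.5 kcal/mol in electronic energy to 16.3 kcal/mol in free energy. -0.6 kcal/mol is the entropy term by itself: translation and nearly all rotation of the single molecule carry through to the saddle point unchanged. Over 324 counted steps of the class: a median correction of -1.9 kcal/mol, -2.3 kcal/mol to -1.2 kcal/mol for four in five; this step's correction lies inside that range. With 1.9 kcal/mol taken off, the electronic barrier met the barrier in free energy within 0.7 kcal/mol in at least four of five counted steps; the same serves for a further step of the class. Here: 16.6 kcal/mol with the median correction, 16.3 kcal/mol by the calculation: 0.3 kcal/mol apart, inside the margin.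

How often such an estimate holds was counted on some computed cases of the class; for further cases it may hold less often.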